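Look at what sits on and next to the reacting atoms in the reaction as drawn: `[N-:2]=[N+:4]=[O:5].CC(=O)O[C:3]1=[CH:8]CCC1>>CC(=O)O[C@:3]12CCC[C@H:8]1[O:5][N:4]=[N:2]2`. The step drawn here, read from left to right, is a 1,3-dipolar cycloaddition of nitrous oxide to an alkene.

What are the two molecules? One is nitrous oxide, a chain of three atoms: N2, N4 and O5. N2 at one end carries the formal negative charge, N4 in the middle carries the formal positive charge, and O5 at the other end is doubly bonded to N4. The other molecule is a five-membered carbon ring with one double bond, between C3 and C8. What sits on these two alkene carbons? C3 bears an acetoxy group, joined through its single-bonded oxygen, and a ring methylene. C8 bears a hydrogen and a ring methylene. The two ends of the alkene therefore differ: one carries an oxygen substituent, the other a hydrogen.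

Which bonds change? Two bonds form, each joining an end of the chain to an alkene carbon. O5-C8 forms between the oxygen end and the carbon that bears hydrogen, and N2-C3 forms between the terminal nitrogen and the carbon that bears the acetoxy group. O5-N4 drops to a single bond, and C8-C3 drops to a single bond.

What is new in the product? A five-membered ring of C3, C8, O5, N4 and N2 is fused to the carbocycle, with a double bond between N2 and N4 and no formal charges left. C3 now bears the acetoxy group and N2, and C8 bears its hydrogen and O5. Both carbons are stereocentres as drawn.

The geometries come from B3LYP-D3(BJ)/def2-SVP; the barriers, electronic energies in the gas phase, count from the separated molecules. +3.5 kcal/mol: by so much this step's barrier moves from B3LYP-D3(BJ)/def2-SVP, 23.0 kcal/mol, to B3LYP-D3(BJ)/def2-TZVP, 26.5 kcal/mol. Of its class 75 steps are computed alike: for them that move has a median of +3.5 kcal/mol, and eight of ten lie between +3.0 kcal/mol and +4.0 kcal/mol: this step lies inside that span. A next step of this class computed alike: its barrier at B3LYP-D3(BJ)/def2-SVP plus the class's median, give or take 0.5 kcal/mol, is what to expect at B3LYP-D3(BJ)/def2-TZVP: it held in eight of ten or more of these steps. On this step itself 23.0 kcal/mol with the median added gives 26.5 kcal/mol, 0.0 kcal/mol from the 26.5 kcal/mol at B3LYP-D3(BJ)/def2-TZVP: within that allowance; taken as it is, the barrier at B3LYP-D3(BJ)/def2-SVP misses that at B3LYP-D3(BJ)/def2-TZVP by 3.5 kcal/mol; this step is itself among the 75 steps counted.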